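Which bonds have to be made and broken between the labelled atoms in `Cc1cccc([C:8]#[N+:5][S-:3])c1.OC[C:6]#[CH:9]>>Cc1cccc(-[c:8]2[n:5][s:3][c:6](CO)[cH:9]2)c1`, and how does this step stand within its class?

As drawn, from left to right, this step is a 1,3-dipolar cycloaddition of a nitrile sulfide to an alkyne.

The bonds to make are C8-C9, from the nitrile carbon to the terminal carbon of the alkyne, and S3-C6, from sulfur to the inner alkyne carbon. Both are new on the product side. No bond between labelled atoms is gone: C8-N5 and C9-C6, triple on the left side, are ring bonds on the right. The left side holds two molecules. One is a nitrile sulfide whose chain runs C8, N5, S3, with a formal positive charge on N5 and a formal negative charge on S3, the end atom of the chain. C8 carries a benzene ring, and that ring has a methyl group meta to C8. The other molecule is propargyl alcohol, in which C9 carries a hydrogen and C6 carries the hydroxymethyl group. The right side holds one uncharged molecule, an isothiazole, whose five-membered ring runs S3, N5, C8, C9, C6.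

The comparison is of electronic energies in the gas phase; reaction energies are differences between the separate, relaxed molecules of the two sides; the geometries come from B3LYP-D3(BJ)/def2-SVP and stay the same at both levels. The reaction energy of this step is -73.8 kcal/mol at B3LYP/def2-SVP, -81.4 kcal/mol at B3LYP-D3(BJ)/def2-SVP: a shift of -7.6 kcal/mol. Within the class, over 396 counted steps, shifts run from -10.6 kcal/mol to -7.0 kcal/mol in eight cases of ten, with a median of -8.8 kcal/mol; this step is among those counted and lies inside that span. As to a further step of the class, take 8.8 kcal/mol off its reaction energy at B3LYP/def2-SVP to estimate the one at B3LYP-D3(BJ)/def2-SVP, usually to within 1.8 kcal/mol, as far as that span reaches from the median; it is the shift's spread that the margin measures: how near either level comes to the true value is another matter. On this step: -73.8 kcal/mol less 8.8 kcal/mol gives -82.6 kcal/mol; the value computed at B3LYP-D3(BJ)/def2-SVP is -81.4 kcal/mol, 1.2 kcal/mol away, inside the margin.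

How often such an estimate holds was counted on some computed cases of the class; for further cases it may hold less often.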